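The reaction is drawn as `CC(C)c1ccc(-[c:8]2[n:5][n:3][n:7](C)[n:6]2)cc1>>CC(C)c1ccc([C:8]#[N+:6][N-:7]C)cc1.[N:5]#[N:3]`. Two groups sit on the reacting atoms of the molecule on the left, `CC(C)c1ccc(-[c:8]2[n:5][n:3][n:7](C)[n:6]2)cc1`: C8 carries a phenyl ring with an isopropyl group at its para position, and N7 carries a methyl group. The step drawn here, read from left to right, is a loss of dinitrogen from a 2-substituted tetrazole to a nitrile imine.

The ring of the reactant has five atoms, one carbon and four nitrogens. Starting from C8, it runs through N5, N3, N7 and N6 and closes back onto C8, which places the methyl-bearing N7 between N3 and N6. N5, N3 and N6 carry no substituent.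

On the right stand two separate molecules. The smaller one, `[N:5]#[N:3]`, is dinitrogen, made up of N5 and N3. The other, `C[N-:7][N+:6]#[C:8]c1ccc(C(C)C)cc1`, is the nitrile imine, an open chain in which the aryl group sits on C8, C8 is joined to N6, N6 is joined to N7, and N7 bears the methyl group. As drawn, N6 has a formal positive charge and N7 a formal negative charge, and the molecule is neutral overall.

Two bonds of the ring break, C8-N5 and N7-N3, and the five-membered ring is gone. No bond appears between atoms that were apart in the reactant. C8-N6 and N3-N5, both ring bonds on the left, are each drawn as a triple bond on the right. C8 ends with two neighbours, N6 and the ipso carbon of the phenyl ring. N7 ends with N6 and the methyl carbon, and N5 and N3 have each other as sole partner.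

The comparison is of electronic energies in the gas phase; one set of geometries, optimised at B3LYP-D3(BJ)/def2-SVP, serves both levels; each reaction energy is taken between the separate, relaxed molecules of the two sides. For this step the calculation gives a reaction energy of 24.2 kcal/mol at B3LYP/def2-SVP and of 28.0 kcal/mol at B3LYP-D3(BJ)/def2-SVP: the reaction energy shifts by +3.8 kcal/mol. For this class (274 counted steps), the median shift is +3.6 kcal/mol and eight of ten fall between +2.9 kcal/mol and +4.3 kcal/mol; among those counted, this step lies inside that span. For a further step in this class, the estimate of the reaction energy at B3LYP-D3(BJ)/def2-SVP is the value at B3LYP/def2-SVP plus 3.6 kcal/mol, with a margin of 0.7 kcal/mol, as far as that span reaches from the median; the margin tells how well the one level can stand in for the other in this class, not how accurate either is. For this step the rule yields 24.2 kcal/mol plus 3.6 kcal/mol, that is 27.8 kcal/mol, where B3LYP-D3(BJ)/def2-SVP gives 28.0 kcal/mol, a gap of 0.2 kcal/mol, inside the margin.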